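The step as drawn runs `O=[C:1]=[C:9](F)F.FC(F)[C:4]#[CH:2]>>O=[C:1]1[C:9](F)(F)[C:4](C(F)F)=[CH:2]1`. Two fluorine atoms sit on C9, which is doubly bonded to C1, and C1 carries the oxygen of the carbonyl. In the other molecule C2 is the alkyne end with its hydrogen, and C4, the inner alkyne carbon, bears the difluoromethyl group, whose own carbon carries two fluorines and a hydrogen. Partner A is `O=[C:1]=[C:9](F)F`, which bears C1 and C9, and partner B is `[CH:2]#[C:4]C(F)F`, which bears C2 and C4. The step drawn here, read from left to right, is a [2+2] cycloaddition of a ketene with an alkyne to a cyclobutenone.

Which bonds have to change? Two bonds form, C9-C4 and C1-C2. C9-C1 drops to a single bond, and C2-C4 goes from triple to double. The product carries a four-membered ring, with the carbonyl still in place and the two fluorines on the ring carbon next to it. The difluoromethyl group ends up on the ring's double bond. Do the two new bonds close at the same pace, and how long are they at the saddle point?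

Start with the geometry. The optimised structure has C9-C4 at 2.76 Å and C1-C2 at 1.94 Å at the transition state.

How far has each of the two come? By bond order is meant the Wiberg bond order in the IAO basis, by charge the IAO charge, at B3LYP-D3(BJ)/def2-SVP. In the calculation the structure carries a bond order of 0.36 for C1-C2 at the transition state and a bond order of 0.10 for C9-C4. C1-C2 has made 36% of its change in bond order, while C9-C4 has made 11% of its change in bond order. As for the sequence, along the path C1-C2 changes before C9-C4.

Is there an intermediate on the way, and where does the saddle point lie between the two ends? The path runs in two stages through a single transition state, with no minimum between them. The saddle point is early.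

Which partner gives electrons on the way there? Partner B has given up 0.15 e of charge at the transition state, and partner A has taken up 0.15 e of charge at the transition state.

How high is the climb to the saddle point? Unless something else is named, an energy here is an electronic energy at ωB97M-V/def2-TZVP on geometries from B3LYP-D3(BJ)/def2-SVP in the gas phase and a barrier is counted from the complex of the two partners. The calculation gives a barrier of 15.0 kcal/mol above the complex of the two partners, in electronic energy at ωB97M-V/def2-TZVP//B3LYP-D3(BJ)/def2-SVP in the gas phase.

What does it cost to bend each partner into its shape at the saddle point? The electronic distortion energy of partner B at B3LYP-D3(BJ)/def2-SVP in the gas phase, 3.3 kcal/mol, is smaller than that of partner A, 14.1 kcal/mol.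

And where does the step end? The calculation closes the step with a reaction energy that comes to -70.0 kcal/mol between the minima at the two ends of the path, in electronic energy at ωB97M-V/def2-TZVP//B3LYP-D3(BJ)/def2-SVP in the gas phase.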